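`C[C:5]#[N+:6][O-:2].CO/[CH:9]=[CH:7]/[N+](=O)[O-]`

Five atoms make up the ring in which the bonds change: O2, N6 and C5 from one molecule, C9 and C7 from the other. The three-atom partner is `C[C:5]#[N+:6][O-:2]`, in which C5 carries a methyl group and is drawn with a triple bond to N6, while N6 bears a formal positive charge and O2 a formal negative one. The two-atom partner is `CO/[CH:9]=[CH:7]/[N+](=O)[O-]`, an alkene with a methoxy group on C9 and a nitro group on C7.

What has to happen for the ring to close? The product `CO[C@H:9]1[C:5](C)=[N:6][O:2][C@@H:7]1[N+](=O)[O-]` gives the list. C5-C9 forms, and O2-C7 forms. The bond C5-N6 drops to a double bond, and C9-C7 drops to a single bond. In the drawn product the methoxy-bearing carbon is joined to the methyl-bearing carbon, and the nitro-bearing carbon is joined to the oxygen.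

The drawings leave several things open. How many stages does the path have? Where on it does the transition state lie, and how high? Do the two new bonds close side by side, or one after the other?

Two conventions come before any number. For the bonds, bond orders are Wiberg bond orders in the IAO basis and charges are IAO charges. For the energies, barriers are counted from the complex of the two partners; unless something else is named they are given in electronic energy, in the gas phase, at B3LYP-D3(BJ)/def2-SVP.

On the number of stages, the path has a single stage.

The path can now be walked from the reactant end. The thing to look at on the way up is the pair of gaps that have to close, one between two carbons, one between oxygen and carbon. In the calculation, 25% into the stretch of the path in which the bonds change, the electronic energy at B3LYP-D3(BJ)/def2-SVP in the gas phase stands at 22.6 kcal/mol above the complex of the two partners; C5-C9 is 2.15 Å long (bond order 0.25), O2-C7 is 2.36 Å long (0.15).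

Where is the top? According to the computed path, the transition state comes at 35% of the stretch of the path in which the bonds change. By the same measure, judged by how far the bond changes have come, the transition state is early.

How high is that top? The geometry's own level yields a barrier in electronic energy above the complex of the two partners at B3LYP-D3(BJ)/def2-SVP in the gas phase that comes to 24.1 kcal/mol. A single-point energy on the same geometries returns a barrier in electronic energy above the complex of the two partners at ωB97M-V/def2-TZVP//B3LYP-D3(BJ)/def2-SVP in the gas phase that comes to 26.2 kcal/mol.

Beyond the top, the same two contacts are worth a second look, now on the product side, where the ring is closing. There, 74% into the stretch of the path in which the bonds change, the electronic energy at B3LYP-D3(BJ)/def2-SVP in the gas phase stands at 4.4 kcal/mol above the complex of the two partners; C5-C9 is 1.59 Å long (bond order 0.88), O2-C7 is 1.89 Å long (0.66).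

There remains the question of sequence for the two new bonds. Each can be given a mark on the path, the place where its own change is halfway done. For the carbon-carbon contact, C5-C9 reaches half of its change at 40% of the stretch of the path in which the bonds change. For the oxygen-carbon contact, O2-C7 reaches half of its change at 60% of that stretch. As for the sequence as a whole, along the path O2-C7 lags behind C5-C9.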